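In `C=C1[C-:9](C)[C@@H:1](N)[N+:4]1=C>>C=C(/[C:9](C)=[CH:1]/N)[N:4]=C`, an amino group and a hydrogen sit on C1, a methyl group and a formal negative charge on C9, and a formal positive charge and a doubly bonded methylene carbon on N4. The steps of one class all share one pattern of changing bonds between the same elements; in this step a carbon-nitrogen bond breaks and a carbon-carbon single bond becomes a double bond; the members are steps that start from one molecule, taken from a public data set and computed anew. For the class it counts which bonds change and which of them share an atom, nothing else in the molecule; no member has more than 10 non-hydrogen atoms. The reactant holds one four-membered ring of three carbons and one nitrogen. Its remaining member, an unlabelled carbon, bears an exocyclic methylene group and is bonded to both C9 and N4. C1 lies between the two charged atoms, bonded to each of them, and is the only stereocentre as drawn. C1-N4 breaks, and the ring opens. C9-C1 rises to a double bond. The product is a neutral open chain, with formal charges on neither C9 nor N4. Its new double bond joins C9, which bears the methyl group, to C1, which bears the amino group and the hydrogen, with the amino and methyl groups cis as drawn. N4 bears a double bond to the methylene carbon and a single bond to the carbon with the exocyclic methylene group. Measured from the minimum at the reactant end of the path, the two barriers share one level, B3LYP-D3(BJ)/def2-SVP, which also gave geometries and harmonic frequencies; the gas counts as ideal, 1 atm, 298.15 K; in this class one molecule passes through the saddle point. Three terms lead from the electronic barrier to the free energy of activation: zero-point energy, thermal enthalpy, and minus the temperature times the entropy, each as a change. In free energy the barrier of this step reads 1.9 kcal/mol, in electronic energy 2.3 kcal/mol: they differ by the correction, -0.4 kcal/mol. 74 of this class's steps give a median correction of -1.0 kcal/mol; their middle four fifths span -1.6 kcal/mol to -0.5 kcal/mol; the step told here lies over that range. Taking 1.0 kcal/mol off the electronic barrier of each of these steps gave the one in free energy to within 0.6 kcal/mol in at least four cases in five: the margin to keep. Checked on this step itself: 1.3 kcal/mol from the rule, 1.9 kcal/mol from the calculation, a distance of 0.6 kcal/mol, inside the margin; the margin is the greater distance from the median to an end of the range, so a step past the end nearer the median may still fall inside it.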